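Student: For the step `C1[C@]2(N(C[C:9]#[CH:3])CC#C)C[C@H]3c4ccccc4[C@H](C[C@]1(C)C3)C2.c1c(OC)ccc(c1)[N:7]=[N+:2]=[N-:4]>>C1[C@@H]2C[C@]3(C[C@H](C[C@]1(C)C3)c1c2cccc1)N(CC#C)C[c:9]1[cH:3][n:7](-c2ccc(cc2)OC)[n:2][n:4]1`, how high does the barrier lie, and how far apart do the reacting atoms stand at the saddle point?

Tutor: The forecaster's first thought was that the alkyne would be essentially unactivated. It reasoned that a methylene group separated the alkyne from the amine nitrogen, and that the polycyclic cage sat too far away to affect the reacting atoms. The forecaster saw the structures, the changing bonds, the method and what was asked, and no number.

The forecaster reasoned that the barrier would come chiefly from distortion. The azide should bend strongly from linearity, and the alkyne should bend at both carbons. It expected the new bonding to compensate only in part. The forecaster argued that dispersion contact between the aryl ring and the substrate should lower the barrier a little.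

For the lengths, the forecaster reasoned that N4 had no substituent to keep it away from C9. It expected C9-N4 to be slightly shorter despite the methylene group on C9. The forecaster pictured N7 as the aryl-bearing and less advanced centre in the bending azide, so C3-N7 should be slightly longer. The forecaster concluded with a figure for the barrier and a length for each forming bond.

Now let us read the drawing for ourselves. In kind, the step is a cycloaddition of an azide to a terminal alkyne that gives the 1,4-triazole. The substrate carries two alkyne arms on its nitrogen, and one of them reacts. In the product, C3-N7 and C9-N4 are new bonds, and the second alkyne arm stands intact.

Geometries and energies come from a neural network potential named OrbMol v2. The potential stands in for ωB97M-V/def2-TZVPD. A small network taught on like steps at the potential's target DFT level corrected geometries and energies alike. Now the energies: barriers count from the separated molecules, as gas-phase electronic energy.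

For this step the computation returns a barrier of 19.4 kcal/mol. The blind guess of 18.0 kcal/mol for the barrier turned out 1.4 kcal/mol too low. The two sides of the step come with a -73.6 kcal/mol reaction energy between the separate, relaxed molecules of both sides. One initial conformer lies behind the barrier.

Let us turn to the bonds, so you can see each one at the transition state. On how far they have changed, GFN2-xTB supplied both the charges and the Wiberg bond orders. The alkyne shows a bond order of 2.58 for C3-C9 at the saddle. Across the azide, the transition state has a bond order of 1.44 for N7-N2 and a bond order of 2.07 for N2-N4. The two bonds that form show a bond order of 0.24 for C3-N7 and a bond order of 0.27 for C9-N4.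

For comparison, the product has a C3-N7 distance of 1.35 Å at the path's end and C9-N4 measuring 1.36 Å at the product end.

That brings us to your question about distances. The computed saddle point shows C3-N7 of length 2.14 Å. The forecast of 2.20 Å for C3-N7 ended up 0.06 Å too long. C3-N7 in the transition structure, 2.14 Å, and C9-N4, 2.14 Å, are about the same. The blind guess of 2.14 Å for C9-N4 at the saddle proved right to the printed digit.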